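Start with what you can read off the drawing, and look at the groups on and next to the reacting atoms: `C1C[N+:9]([O-:5])=[CH:8]C1.CCC[C:3]#[N:4]>>CCC[C:3]1=[N:4][C@@H:8]2CCC[N:9]2[O:5]1`. The step drawn here, read from left to right, is a 1,3-dipolar cycloaddition of a nitrone to a cyano group.

What do you see on the left? The nitrone is a ring of five atoms: N9, C8 and three methylene groups. N9 bears a formal plus charge and is doubly bonded to C8; it also carries O5, which bears a formal minus charge. And what sits on C8? One hydrogen and a ring methylene group. In the other molecule, C3 is triply bonded to N4 in the cyano group, and C3 carries a straight propyl chain, while N4 has no substituent. Which bonds change? C8-N4 forms, and O5-C3 forms. C8-N9 drops to a single bond, and N4-C3 drops to a double bond. What do you get on the right? A new ring of five atoms, made up of C3, N4, C8, N9 and O5, is fused to the old ring along C8-N9. The product has no formal charges, and C8 is drawn as a stereocentre.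

All barriers rest on electronic energies from B3LYP-D3(BJ)/def2-SVP; barriers are heights above the separated molecules; a solvent model enters by single points alone, on the geometries optimised in the gas phase. This step has a barrier of 7.9 kcal/mol in the gas phase and one of 11.0 kcal/mol in a conductor-like polarizable continuum model of toluene; the shift with the change of medium is +3.1 kcal/mol. Across the 56 steps counted in this class, a median shift of +2.2 kcal/mol is found, and a span of +0.9 kcal/mol to +3.3 kcal/mol for eight of ten; this step belongs to those counted and lies within that span. If a further step of this class is in question, the estimate of the barrier in the conductor-like model of toluene is the value in the gas phase plus 2.2 kcal/mol; that estimate has a margin of 1.3 kcal/mol (so far does the span reach from its median); no error of a continuum model is in that margin, only the spread of the shift; with 1.3 kcal/mol of margin on 2.2 kcal/mol, eight cases of ten share the sign of the shift, while its size runs from +0.9 kcal/mol to +3.3 kcal/mol. With this step's own numbers the rule reads 7.9 kcal/mol plus 2.2 kcal/mol, or 10.1 kcal/mol; in the conductor-like model of toluene the calculation finds 11.0 kcal/mol; the gap, 0.9 kcal/mol, lies inside the margin; had nothing been added, 3.1 kcal/mol would lie between the two.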